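What can be trusted before any number? Only the drawing: `c1cc2c(C(=O)C[C@@H]([OH:6])[C@H]2O)c(O)c1.C1N(CCC1)c1cc[n+:2](cc1)[C:9](=O)C(C)C.[C:7](=O)(C)[O-:1]>>CC([C:9]([O:6][C@H]1[C@@H](O)c2cccc(c2C(C1)=O)O)=O)C.O=[C:7]([OH:1])C.[n:2]1ccc(N2CCCC2)cc1`. As drawn, the step is an acyl transfer from an acyl pyridinium ion to an alcohol, with a carboxylate taking the proton. O6 is a hydroxyl oxygen of the substrate, and H6 sits on it. C9 is the carbonyl carbon of the isobutyryl group. It is bonded to the ring nitrogen N2, which bears the positive charge. O1 is an oxygen of the acetate, which bears the negative charge. Across the arrow, O6-C9 forms, H6-O1 forms, C9-N2 breaks and O6-H6 breaks. All three products are drawn neutral. What has to be known, then? How high does the barrier lie, and how long are O6-C9 and C9-N2 at the saddle point?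

The forecaster saw the structures, the changing bonds, the method and the questions, and no number. The forecaster expected the reactants to sit as a tightly bound ion pair, and it reasoned that this pairing would partly offset the electrophilicity of the carbonyl. It reasoned that the charges would collapse to neutral species, and it expected no large charge separation to develop. It thought the pyrrolidine ring would somewhat weaken the electrophilicity of the acyl group. The isopropyl group should make a tetrahedral C9 harder to reach. The forecaster guessed a figure for the barrier from these reasons. It reasoned that pyridine would leave readily once the oxygen carried negative charge. It thought a strong nucleophile would need only a modest approach once deprotonated. It expected both O6-C9 and C9-N2 to be long compared with normal single bonds, and it expected neither to be very long.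

What do the energies say? The neural network potential OrbMol v2 gave both energies and geometries. The potential approximates ωB97M-V with def2-TZVPD. A small network taught on similar steps at the potential's target DFT level corrected the electronic energies. Counting starts at the minimum at the start of the path, in gas-phase electronic energy; at the start of the path the molecules form a single complex. The balance of the step is a reaction energy of -23.2 kcal/mol between the path's two minima, the products staying together as one complex. This step has a barrier that comes to 6.5 kcal/mol, and the blind guess of 12.5 kcal/mol for the barrier turned out 6.0 kcal/mol too high. The start is one located arrangement of the partners, in one conformer, which need not be the lowest.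

The geometry needs its own check. Bond orders are of Wiberg's kind, computed with GFN2-xTB. Where does the hydrogen stand? The hydroxyl group of the substrate shows O6-H6 at 1.01 Å at the path's reactant end and O6-H6 measuring 1.19 Å at the transition state. The acetate oxygen shows an H6-O1 separation of 1.22 Å in the transition state and H6-O1 measuring 0.98 Å at the product end. The same two bonds carry O6-H6 with a bond order of 0.40 in the transition state and H6-O1 with a bond order of 0.42. Inside the acetate there is C7-O1 with a bond order of 1.34.

That leaves the acyl carbon. What joins it to the hydroxyl oxygen? The saddle point carries O6-C9 with a bond order of 0.29. The ester group of the product has O6-C9 at 1.36 Å at the end of the path. The optimised structure shows an O6-C9 separation of 1.99 Å in the transition structure; the forecast of 1.70 Å for O6-C9 ended up 0.29 Å too short.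

And the bond to the ring nitrogen? The isobutyryl pyrrolidinopyridinium has C9-N2 at 1.47 Å at the reactant end. Next comes C9-N2 with a bond order of 0.81 in the transition structure. The computed saddle point has C9-N2 of length 1.54 Å at the saddle; the guess of 1.70 Å for C9-N2 lay 0.16 Å too long. The electronic energies contain no zero-point energy, and a hydrogen moves in this step. Not drawn is a hydrogen bond at all three points, from a hydroxyl hydrogen that stays on its atom to an oxygen (one bond from C7). At the end of this path the pyridine has left the carbon; a shallow tetrahedral adduct on the way is not ruled out at the reference level.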